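The forecaster could see the two structures and the bonds that change, and it could see no energy, no length and no charge from the calculation. So let us put on the board what it had, and read the structures slowly. We write the step as drawn: `c1ccc([N+:1](=[CH2:4])[O-:9])cc1.C[C:5]#[CH:3]>>C[C:5]1=[CH:3][O:9][N:1](c2ccccc2)[CH2:4]1`. As drawn, from left to right, this step is a 1,3-dipolar cycloaddition of a nitrone to an alkyne. Partner A is `[CH2:4]=[N+:1]([O-:9])c1ccccc1`, which bears N1, C4 and O9, and partner B is `[CH:3]#[C:5]C`, which bears C3 and C5.

In partner A, N1 carries the phenyl ring, the oxygen O9 and a double bond to the methylene end C4. N1 bears a formal plus charge and O9 a formal minus charge. In partner B, C5 carries the methyl group and a triple bond to the terminal carbon C3. C4-C5 forms and O9-C3 forms, so a five-membered ring closes that holds N1, C4, C5, C3 and O9. C4-N1 drops to a single bond, and the drawn product has a double bond between C5 and C3.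

What could one say from this alone? The forecaster reasoned that the methyl group would make C5 the more electron-rich alkyne carbon, but it was probably mistaken, since a methyl group pushes the electrons of a triple bond towards the far carbon, here C3. It thought that oxygen taking the terminal carbon C3 would run somewhat against the electronic preference of partner A. It argued that the methyl on the carbon receiving C4 would add a little cost. The forecaster concluded that these two costs should push the barrier up. The forecaster reasoned that a strongly exothermic step should come early along the path, with both new bonds still long. The forecaster thought the methyl on C5 would retard C4-C5 a little, so that the two new bonds should show near-synchronous distances.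

Now we turn to the calculation. Along the path the bonds change in one stage.

We begin with the carbon-carbon contact, where the optimised saddle point has C4-C5 at 2.20 Å at the transition state. The forecast of 2.20 Å for C4-C5 is exactly the calculated value and counts as a hit. In the product this pair settles into a ring bond, with C4-C5 at 1.51 Å at the product end of the path.

Next comes the carbon-oxygen contact, and here the computed structure has O9-C3 at 2.16 Å at the transition state. The forecast of 2.15 Å for O9-C3 is 0.01 Å shorter than the calculated value and counts as a hit. The ring bond in the product stands with O9-C3 at 1.36 Å at the product end of the path.

How far have the bonds come, then? To talk about that we fix our terms: charges are IAO charges and bond orders are Wiberg bond orders in the IAO basis, at B3LYP-D3(BJ)/def2-SVP. The bond order of C4-C5 at the transition state, 0.33, and that of O9-C3, 0.29, are about the same. C4-C5 has made 33% of its change in bond order at the transition state, and O9-C3 has made 26% of its change in bond order. The two forming bonds have made 29% of their change in bond order on average. The saddle point also has C4-N1 with a bond order of 1.37, C5-C3 with a bond order of 2.51 and N1-O9 with a bond order of 1.23. The blind forecast that the transition state would be early holds: the transition state is early.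

What about the charges? We set each atom beside itself. The oxygen O9 goes from -0.50 e on O9 at the reactant end of the path to -0.44 e on O9 at the transition state. Its new neighbour C3 goes from -0.25 e on C3 at the reactant end of the path to -0.17 e on C3 at the transition state. The methylene end C4 goes from -0.25 e on C4 at the reactant end of the path to -0.19 e on C4 at the transition state. For the two molecules as wholes, the calculation has a net charge of 0.00 e on partner A at the transition state and a net charge of 0.00 e on partner B at the transition state.

That leaves the energies, so we state the convention on the board: the level is ωB97M-V/def2-TZVP//B3LYP-D3(BJ)/def2-SVP in the gas phase and the energies are given in electronic energy, unless something else is named; a barrier is counted from the separated molecules. For the whole step we write down a -51.2 kcal/mol reaction energy in electronic energy between the separate, relaxed molecules of the two sides at ωB97M-V/def2-TZVP//B3LYP-D3(BJ)/def2-SVP in the gas phase.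

What does it cost to bend the two molecules into the shape of the saddle point? The electronic distortion energy of partner A at B3LYP-D3(BJ)/def2-SVP in the gas phase, 9.7 kcal/mol, and that of partner B, 9.2 kcal/mol, are about the same. On the other side of the ledger stands an electronic interaction energy of -11.0 kcal/mol between the two distorted partners at the transition state at B3LYP-D3(BJ)/def2-SVP in the gas phase.

How high is the climb itself? Our board carries two entries for it. The first entry is a barrier in electronic energy above the separated molecules at B3LYP-D3(BJ)/def2-SVP in the gas phase that comes to 7.8 kcal/mol. The second entry is a barrier in electronic energy above the separated molecules at ωB97M-V/def2-TZVP//B3LYP-D3(BJ)/def2-SVP in the gas phase that comes to 13.0 kcal/mol. The blind forecast of 18.0 kcal/mol for the barrier in electronic energy above the separated molecules at ωB97M-V/def2-TZVP//B3LYP-D3(BJ)/def2-SVP in the gas phase lies 5.0 kcal/mol over the calculated value.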